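At the reactant end of the path stands `[H]/N=[CH:4]\[N+:3]([O-:7])=[CH2:9]`. Its nitrogen N3 carries a formal positive charge and holds three neighbours: the oxygen O7, which is formally negative, the methylene carbon C9 through a drawn double bond, and the imine carbon C4 through a single bond. C4 in turn is doubly bonded to the nitrogen that bears a hydrogen.

The product is `[H]/N=[CH:4]\[CH2:9][N:3]=[O:7]`. Here C4 is attached to C9, and N3 keeps only C9 and O7 as neighbours. So the imine carbon has to move from nitrogen to the neighbouring carbon. C9-C4 forms. C4-N3 breaks. C9-N3 drops to a single bond, and N3-O7 rises to a double bond. The formal charges on N3 and O7 are gone in the product as drawn.

What does the migrating carbon pass through? C4, N3 and C9 are the corners of a three-membered ring at the transition state, and N3-O7 lies outside that ring.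

Three questions are open. How high is the top of the path? Where on the path does it lie? And how do the bond that forms and the bond that breaks stand to one another there?

Two conventions are needed for what comes next. For the energies, barriers are counted from the minimum at the reactant end of the path; unless something else is named they are given in electronic energy, in the gas phase, at B3LYP-D3(BJ)/def2-SVP. For the bonds, the charges are IAO charges and the bond orders are of Wiberg's kind, in the IAO basis.

Does the path have a resting place on the way, or does it run through? In the calculation, the path runs in one stage.

Where is the top? The computed path shows that the transition state lies at 49% of the stretch of the path in which the bonds change. Beyond that, judged by how far the bond changes have come, the transition state is central.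

What does the ring of C4, N3 and C9 look like close to that place? The thing to watch is the two distances from C4, one to the nitrogen it is bonded to in the reactant and one to the carbon it is bonded to in the product, with their bond orders: at 50% of the stretch of the path in which the bonds change the electronic energy at B3LYP-D3(BJ)/def2-SVP in the gas phase is 50.7 kcal/mol above the minimum at the reactant end of the path, with C9-C4 at 1.92 Å (bond order 0.46), C4-N3 at 1.79 Å (0.45).

How do the two bonds of C4 stand to each other at the saddle point itself? According to the computed bond orders, C4-N3 and C9-C4 are about equally far along at the transition state.

How high is the top, then? The optimised saddle point gives a barrier in electronic energy above the minimum at the reactant end of the path at B3LYP-D3(BJ)/def2-SVP in the gas phase that comes to 50.8 kcal/mol. A single-point energy on the same geometry yields a barrier in electronic energy above the minimum at the reactant end of the path at ωB97M-V/def2-TZVP//B3LYP-D3(BJ)/def2-SVP in the gas phase that comes to 49.4 kcal/mol.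

What remains is the product side. The place to look is again C4, now near the end of the stretch, where the question is how much is left of its tie to N3 and what the link to C9 has become: at 95% of the stretch of the path in which the bonds change the electronic energy at B3LYP-D3(BJ)/def2-SVP in the gas phase is 22.8 kcal/mol above the minimum at the reactant end of the path, with C9-C4 at 1.61 Å (bond order 0.88), C4-N3 at 2.11 Å (0.07).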